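What changes at the reacting atoms of this step, and what does the calculation say about its barrier?

Let us take the drawing as it stands: `O=C1CC[N+:4](=[CH2:6])[N-:8]1.CC(=O)[C:5](C)=[CH2:9]>>CC(=O)[C@:5]1(C)[CH2:6][N:4]2CCC(=O)[N:8]2[CH2:9]1`. As drawn, from left to right, this step is a 1,3-dipolar cycloaddition of an azomethine imine to an alkene.

Look at what surrounds the reacting atoms. In the azomethine imine `O=C1CC[N+:4](=[CH2:6])[N-:8]1`, N8 carries a formal negative charge and is bonded to a ring carbonyl carbon. N4 carries a formal positive charge and is bonded to N8, to a ring methylene carbon and, by a double bond, to the methylene carbon C6. N4 and N8 are neighbours in a five-membered ring, which also holds the carbonyl carbon and two methylene carbons. In the alkene `CC(=O)[C:5](C)=[CH2:9]`, C5 bears a methyl group and an acetyl group, and C9 is the methylene end of the double bond.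

Now the bonds. C6-C5 forms, and N8-C9 forms. C6-N4 drops to a single bond, and C5-C9 drops to a single bond. The product `CC(=O)[C@:5]1(C)[CH2:6][N:4]2CCC(=O)[N:8]2[CH2:9]1` has no formal charges on N4 and N8. It holds a new five-membered ring of C5, C6, N4, N8 and C9, which shares N4 and N8 with the ring of the azomethine imine. C5 is a stereocentre there, drawn with one configuration.

Barriers are heights above the separated molecules; one level serves throughout, B3LYP-D3(BJ)/def2-SVP, and the energies are electronic; every structure stays as optimised in the gas phase; a solvent model changes the energy alone. The transition state computed for this step is the exo one. For this step a barrier of 4.5 kcal/mol in the gas phase stands beside one of 8.8 kcal/mol in a conductor-like polarizable continuum model of acetonitrile; the shift with the change of medium is +4.3 kcal/mol. Across the 221 steps counted in this class, the median shift of the barrier is +3.0 kcal/mol; eight of ten lie between +1.4 kcal/mol and +5.1 kcal/mol; this step belongs to those counted and lies within that span. If a further step of this class is in question, the class's rule gives that step's barrier in the conductor-like model of acetonitrile as the one in the gas phase plus 3.0 kcal/mol, plus or minus 2.1 kcal/mol, the farthest that the span runs from its median; the margin is on the shift alone, not on how true the continuum model is; with 2.1 kcal/mol of margin on 3.0 kcal/mol, eight cases of ten share the sign of the shift, while its size runs from +1.4 kcal/mol to +5.1 kcal/mol. Worked through for this step, 4.5 kcal/mol plus 3.0 kcal/mol equals 7.5 kcal/mol; computed in the conductor-like model of acetonitrile, the barrier is 8.8 kcal/mol, so that 1.3 kcal/mol lies between the two, inside the margin; without the 3.0 kcal/mol of the rule the gap is 4.3 kcal/mol.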